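`C=C(C)[C:5]([OH:4])=[CH2:1].O=[C:8]=[NH:9]`

The forecaster had what I have when I sketch a reaction on a notepad: two drawn molecules, the list of bonds that change, the method and the medium. It could see no energy, length, charge or orbital from the calculation. One molecule has a hydroxyl group on C5, and C5 is doubly bonded to the methylene carbon C1 and also carries an isopropenyl group. The other is a short three-atom chain with the carbon C8 in the middle, doubly bonded to N9 on one side and to an oxygen on the other. Partner A is `C=C(C)[C:5](=[CH2:1])[OH:4]`, which bears C1, O4, C5 and H4, and partner B is `[NH:9]=[C:8]=O`, which bears C8 and N9.

The drawing tells you what has to happen. C1-C8 forms, and H4 moves from oxygen to nitrogen: O4-H4 breaks and N9-H4 forms. C1-C5 drops to a single bond, C5-O4 rises to a double bond, and C8-N9 drops to a single bond. The methylene end of one molecule has to reach the middle carbon of the other while the hydrogen crosses between them. C1, C5, O4, H4, N9 and C8 are the reacting atoms, and they form a ring of six atoms at the transition state.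

The forecaster reasoned that the isopropenyl group should make C1 reasonably nucleophilic and should also stabilise partner A a little. It expected C8 to be a good electrophile and N9 to be basic enough to accept the proton comfortably. It reasoned that the hydrogen shift should assist the new carbon-carbon bond and should limit any charge separation. The forecaster concluded that these effects should fix one figure for the barrier above the complex of the two partners. The forecaster pictured C1-C8 as a partly made link at the transition state and guessed a length for it. It expected O4-H4 to be clearly stretched with the proton drawn toward N9 and guessed a length for that bond too. The forecaster judged that the strong amide and ketone of the product should make the step release energy. It concluded that the transition state should be central.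

Now to the calculation, and to the structure at the top of the path. That structure has a single imaginary frequency of 396i cm-1, and the path has a single stage. For the carbon-carbon bond being made, the optimised geometry has C1-C8 at 2.10 Å at the transition state, and the finished bond has C1-C8 at 1.54 Å at the product end of the path. The blind forecast of 2.10 Å for C1-C8 at the transition state is exactly the calculated value and counts as a hit. The hydroxyl bond begins at O4-H4 at 0.98 Å at the reactant end of the path and reaches O4-H4 at 1.05 Å at the transition state. The forecast of 1.25 Å for O4-H4 is 0.20 Å longer than the calculated value. On the receiving side of the hydrogen, the geometry has N9-H4 at 1.55 Å, and the finished bond has N9-H4 at 1.02 Å at the product end of the path.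

Next comes the question of what it costs to reach this structure. What follows is electronic energy at ωB97M-V/def2-TZVP on geometries from B3LYP-D3(BJ)/def2-SVP in the gas phase wherever nothing else is named, with each barrier counted from the complex of the two partners. Bending the two molecules into these shapes has its price, and the electronic distortion energy of partner A at B3LYP-D3(BJ)/def2-SVP in the gas phase, 15.2 kcal/mol, is smaller than that of partner B, 23.2 kcal/mol. The 15.2 kcal/mol of electronic energy to distort partner A, the 23.2 kcal/mol of electronic energy to distort partner B and the electronic interaction energy of -30.8 kcal/mol between them add up to the barrier of 7.6 kcal/mol in electronic energy above the separated molecules at B3LYP-D3(BJ)/def2-SVP in the gas phase. For the climb out of the complex, the calculation gives a barrier of 17.4 kcal/mol in electronic energy above the complex of the two partners at ωB97M-V/def2-TZVP//B3LYP-D3(BJ)/def2-SVP in the gas phase. The blind forecast of 22.0 kcal/mol for the barrier in electronic energy above the complex of the two partners at ωB97M-V/def2-TZVP//B3LYP-D3(BJ)/def2-SVP in the gas phase lies 4.6 kcal/mol over the calculated value. The whole step then comes to a reaction energy of -26.3 kcal/mol in electronic energy between the minima at the two ends of the path at ωB97M-V/def2-TZVP//B3LYP-D3(BJ)/def2-SVP in the gas phase. A look at the frontier orbitals of the pair adds one more reading: the gap from the HOMO of partner B to the LUMO of partner A at B3LYP-D3(BJ)/def2-SVP, 7.8 eV, is larger than the gap from the HOMO of partner A to the LUMO of partner B at B3LYP-D3(BJ)/def2-SVP, 6.2 eV.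

That leaves the look of the transition state. Charges are IAO charges and bond orders are Wiberg bond orders in the IAO basis, at B3LYP-D3(BJ)/def2-SVP. The new carbon-carbon link stands as C1-C8 with a bond order of 0.35 at the transition state, and the two bonds to the moving hydrogen stand as N9-H4 with a bond order of 0.25 and O4-H4 with a bond order of 0.62. Measured as progress, C1-C8 has covered 37% of the way to its product bond order. For the hydrogen, N9-H4 has covered 23% of the way to its product bond order, and O4-H4 has covered 23% of the way to its product bond order. Along the path N9-H4 and O4-H4 change together. On average the three forming and breaking bonds stand at 28% of their change in bond order at the transition state. The blind forecast that the transition state would be central does not hold: the transition state is early.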